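`Cc1cc(-c2ccc(F)cc2)c[c:7]([N:6]=[N+:4]=[N-:5])[n:8]1`

The azide group sits on C7, and the ring nitrogen N8 is the neighbour of C7: `Cc1cc(-c2ccc(F)cc2)c[c:7]([N:6]=[N+:4]=[N-:5])[n:8]1>>Cc1cc(-c2ccc(F)cc2)c[c:7]2[n:6][n:4][n:5][n:8]12`. N8 also has the methyl-bearing ring carbon beside it, and the fluorophenyl group stands on the ring carbon across from N8. The azide chain runs from C7 through N6 and N4 to N5, its end atom. I compare the two sides and find the new bond: N8-N5 forms. The chain end closes onto N8. The product carries a five-membered ring fused to the six-membered one. As drawn, from left to right, this step is an azide-tetrazole ring closure.

Now I set my questions. How high is the barrier? What is the reaction energy? How far do these numbers differ from level to level? I fix the structures next. The saddle point and the minima on both sides were optimised at B3LYP-D3(BJ)/def2-SVP, in gas phase. Every other level here is a single point on those structures.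

I begin at the geometry's own level. What follows is electronic energy at B3LYP-D3(BJ)/def2-SVP in the gas phase, with each barrier counted from the reactant at its lowest located minimum, wherever nothing else is named. The calculation arrives at a barrier that comes to 19.7 kcal/mol above the reactant at its lowest located minimum, in electronic energy at B3LYP-D3(BJ)/def2-SVP in the gas phase. Beside it stands a reaction energy of -0.5 kcal/mol between the reactant and the product, each at its lowest located minimum, in electronic energy at B3LYP-D3(BJ)/def2-SVP in the gas phase.

Now I take the dispersion term away and keep the basis set. This step brings me to a barrier that comes to 20.5 kcal/mol above the reactant at its lowest located minimum, in electronic energy at B3LYP/def2-SVP//B3LYP-D3(BJ)/def2-SVP in the gas phase. With it comes a reaction energy of 0.6 kcal/mol between the reactant and the product, each at its lowest located minimum, in electronic energy at B3LYP/def2-SVP//B3LYP-D3(BJ)/def2-SVP in the gas phase. What does the dispersion term do to the barrier? At B3LYP-D3(BJ)/def2-SVP, in electronic energy, the D3(BJ) dispersion term moves the barrier, counted from the reactant at its lowest located minimum, by 0.8 kcal/mol: the two values count as about the same.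

One level remains, with another functional and another basis set. There I find a barrier that comes to 19.6 kcal/mol above the reactant at its lowest located minimum, in electronic energy at ωB97M-V/def2-TZVP//B3LYP-D3(BJ)/def2-SVP in the gas phase. Its companion is a reaction energy of -5.6 kcal/mol between the reactant and the product, each at its lowest located minimum, in electronic energy at ωB97M-V/def2-TZVP//B3LYP-D3(BJ)/def2-SVP in the gas phase. How far does this barrier stand from the one at the geometry's own level? From B3LYP-D3(BJ)/def2-SVP to ωB97M-V/def2-TZVP//B3LYP-D3(BJ)/def2-SVP the barrier, counted from the reactant at its lowest located minimum, moves by 0.1 kcal/mol: the two values count as about the same; both barriers are in electronic energy in the gas phase.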